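Take the drawing as it stands: `CC/[C:8]([C:5](=[OH+])[CH:4]=[CH2:6])=[CH:2]\C>>CC[C:8]1=[C:5](O)[CH+:4][CH2:6][C@H:2]1C`. The carbon C5 stands in the middle, and its oxygen carries a hydrogen and the positive charge. On one side sits C4, which forms a plain vinyl group with C6 as its methylene end. On the other side sits C8, which carries an ethyl group and is double-bonded to C2, and C2 carries a methyl group and one hydrogen. The two outer ends of this chain, C6 and C2, are the carbons that meet. C6-C2 is the new bond. C6-C4 and C8-C2, both drawn double on the left, each drops to a single bond, as does the bond from C5 to its oxygen, while C5-C8 rises to a double bond. The product, `CC[C:8]1=[C:5](O)[CH+:4][CH2:6][C@H:2]1C`, has a five-membered ring, with the positive charge drawn on C4, next to C5, which carries the hydroxyl group.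

The step drawn here, read from left to right, is a Nazarov cyclisation.

For anyone planning this closure, the open questions are plain. How high is the climb to the saddle point? From which structure of the starting cation is that climb counted? How far does the number move with the method, and with the surrounding medium? And where does the step lead?

A barrier needs its terms stated. Energies are given in electronic energy at ωB97M-V/def2-TZVP//B3LYP-D3(BJ)/def2-SVP in the gas phase, unless something else is named, and a barrier is counted from the reactant at its lowest located minimum. On that footing the ring closure faces a barrier in electronic energy above the reactant at its lowest located minimum at ωB97M-V/def2-TZVP//B3LYP-D3(BJ)/def2-SVP in the gas phase that comes to 15.7 kcal/mol.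

The same saddle point can also be counted from the minimum at the end of the path, a starting point of its own. Seen from there, the ring closure has a barrier in electronic energy above the minimum at the reactant end of the path at ωB97M-V/def2-TZVP//B3LYP-D3(BJ)/def2-SVP in the gas phase that comes to 14.5 kcal/mol.

Now hold the structures still and change only the method used for the energy. Keeping the structures of the saddle point and of the minima on both sides as B3LYP-D3(BJ)/def2-SVP gave them, the barrier in electronic energy above the reactant at its lowest located minimum in the gas phase is 17.0 kcal/mol at B3LYP-D3(BJ)/def2-SVP, 15.9 kcal/mol at B3LYP-D3(BJ)/6-31G(d), 16.3 kcal/mol at M06-2X/def2-TZVP, 13.9 kcal/mol at PBE0-D3(BJ)/def2-TZVP and 15.7 kcal/mol at ωB97M-V/def2-TZVP.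

Each of three methods can also be set directly against the one that supplied the geometries. In one comparison, going from B3LYP-D3(BJ)/def2-SVP to B3LYP-D3(BJ)/6-31G(d)//B3LYP-D3(BJ)/def2-SVP, in electronic energy in the gas phase, lowers the barrier, counted from the reactant at its lowest located minimum, by 1.1 kcal/mol. In a second, going from B3LYP-D3(BJ)/def2-SVP to M06-2X/def2-TZVP//B3LYP-D3(BJ)/def2-SVP, in electronic energy in the gas phase, moves the barrier, counted from the reactant at its lowest located minimum, by 0.7 kcal/mol, which counts as about the same. In a third, going from B3LYP-D3(BJ)/def2-SVP to PBE0-D3(BJ)/def2-TZVP//B3LYP-D3(BJ)/def2-SVP, in electronic energy in the gas phase, lowers the barrier, counted from the reactant at its lowest located minimum, by 3.1 kcal/mol.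

The surrounding medium comes last, with two solvents and two continuum models for each. For one solvent, going from the gas phase to a conductor-like polarizable continuum model of acetonitrile at B3LYP-D3(BJ)/def2-SVP, in electronic energy, lowers the barrier, counted from the reactant at its lowest located minimum, by 2.1 kcal/mol, and going from the gas phase to the SMD (solvation model based on density) continuum model of acetonitrile at B3LYP-D3(BJ)/def2-SVP, in electronic energy, lowers the barrier, counted from the reactant at its lowest located minimum, by 2.5 kcal/mol. For the other, going from the gas phase to a conductor-like polarizable continuum model of toluene at B3LYP-D3(BJ)/def2-SVP, in electronic energy, lowers the barrier, counted from the reactant at its lowest located minimum, by 1.2 kcal/mol, and going from the gas phase to the SMD (solvation model based on density) continuum model of toluene at B3LYP-D3(BJ)/def2-SVP, in electronic energy, lowers the barrier, counted from the reactant at its lowest located minimum, by 1.4 kcal/mol.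

That leaves the destination of the step, the ring cation. The step has a reaction energy in electronic energy between the minima at the two ends of the path at B3LYP-D3(BJ)/def2-SVP in the gas phase that comes to -7.8 kcal/mol. The ring closure shows a reaction energy in electronic energy between the minima at the two ends of the path at ωB97M-V/def2-TZVP//B3LYP-D3(BJ)/def2-SVP in the gas phase that comes to -9.7 kcal/mol.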